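Let us put the aldehyde `C[C:3](C)([CH:4]=[O:9])[CH2:2][CH3:1]` on the board and read what sits where. C3 is a quaternary carbon. It carries two methyl groups, the formyl carbon C4 with its oxygen O9, and an ethyl arm made of C2 and C1. H1 is one of the hydrogens on the terminal carbon C1. On the product side we draw the enol `C[C:3](C)=[CH:4][OH:9]` and ethene `[CH2:1]=[CH2:2]`.

Now we go through the bonds. C1-H1 breaks, and O9-H1 forms, so the hydrogen passes from the end of the ethyl arm to the carbonyl oxygen. C3-C2 breaks, and that releases the two-carbon piece. C2-C1 rises to a double bond, which gives ethene. C3-C4 rises to a double bond, and C4-O9 drops to a single bond, which gives the enol. If we trace O9, C4, C3, C2, C1 and H1 with the marker, the reacting atoms form a ring of six atoms at the saddle point.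

We write the convention in the corner of the board: barriers are counted from the minimum at the reactant end of the path; unless something else is named they are given in electronic energy, in the gas phase, at B3LYP-D3(BJ)/def2-SVP. The saddle point and the minima on both sides were optimised at B3LYP-D3(BJ)/def2-SVP, and every other level is a single point on those geometries.

Two questions stand open. What does each of the other two levels do to the barrier of this step? And how high is the barrier at each of them?

We take the shifts one level after another. For the same basis set, set against B3LYP-D3(BJ)/def2-SVP, B3LYP/def2-SVP//B3LYP-D3(BJ)/def2-SVP moves the barrier, counted from the minimum at the reactant end of the path, by 0.8 kcal/mol, which counts as about the same, both in electronic energy in the gas phase. For the remaining level, set against B3LYP-D3(BJ)/def2-SVP, ωB97M-V/def2-TZVP//B3LYP-D3(BJ)/def2-SVP raises the barrier, counted from the minimum at the reactant end of the path, by 6.2 kcal/mol, both in electronic energy in the gas phase.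

Next we write the barriers themselves, in that order of levels. At the geometry's own level the calculation finds a 54.1 kcal/mol barrier in electronic energy above the minimum at the reactant end of the path at B3LYP-D3(BJ)/def2-SVP in the gas phase. The first single point yields a 54.9 kcal/mol barrier in electronic energy above the minimum at the reactant end of the path at B3LYP/def2-SVP//B3LYP-D3(BJ)/def2-SVP in the gas phase. The second single point yields a 60.3 kcal/mol barrier in electronic energy above the minimum at the reactant end of the path at ωB97M-V/def2-TZVP//B3LYP-D3(BJ)/def2-SVP in the gas phase.

That leaves the question of where enol and ethene lie relative to the aldehyde. The step comes out with a reaction energy in electronic energy between the minima at the two ends of the path at B3LYP-D3(BJ)/def2-SVP in the gas phase that comes to 33.1 kcal/mol. Beside it we write a reaction energy in electronic energy between the minima at the two ends of the path at B3LYP/def2-SVP//B3LYP-D3(BJ)/def2-SVP in the gas phase that comes to 30.5 kcal/mol. The final entry on the board is a reaction energy in electronic energy between the minima at the two ends of the path at ωB97M-V/def2-TZVP//B3LYP-D3(BJ)/def2-SVP in the gas phase that comes to 33.5 kcal/mol.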